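`CC[C@H:6]([CH:7]=[CH2:5])[N+:1](C)(C)[O-:4]>>CC/[CH:6]=[CH:7]/[CH2:5][O:4][N:1](C)C`

`C[N+:1](C)([C@H:6](c1ccccn1)[CH:7]=[CH2:5])[O-:4]>>C[N:1](C)[O:4][CH2:5]/[CH:7]=[CH:6]/c1ccccn1`

Read from left to right, both reactions drawn here are of one class: each is a [2,3]-Meisenheimer rearrangement of an allylic amine oxide.

The single change between the two structures is the group on C6: the ethyl member carries an ethyl group there, and the 2-pyridyl member carries a 2-pyridyl group, attached through the ring carbon next to the ring nitrogen. Each reactant is a tertiary amine oxide. Its nitrogen, N1, bears a formal positive charge and holds two methyl groups, the oxygen O4 with its formal negative charge, and C6. Besides N1 and the varied group, C6 carries one hydrogen and a vinyl unit, made up of C7 and the terminal methylene carbon C5. In both members the C5-O4 bond forms and the C6-N1 bond breaks, while the C5-C7 bond drops to a single bond and the C7-C6 bond rises to a double bond. The varied group stands directly on C6, an atom that loses a bond. Each product is a neutral hydroxylamine ether: N1 still holds its two methyl groups and O4, O4 is bonded to C5, and the double bond between C7 and C6 is drawn trans, with the varied group on C6.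

Both kinds of energy are computed on one set of geometries, optimised at B3LYP-D3(BJ)/def2-SVP, with the harmonic frequencies from there; the numbers compared are barriers at B3LYP-D3(BJ)/def2-SVP in the gas phase; a gap is called only where it is larger than 1.0 kcal/mol; the two barriers have the same kind of zero: the reactant at its lowest located minimum; a free energy here means 298.15 K and an ideal gas at 1 atm for every molecule.

In electronic energy the calculation gives 10.6 kcal/mol for the ethyl member and 6.5 kcal/mol for the 2-pyridyl member: the two lie 4.1 kcal/mol apart, and the 2-pyridyl member has the lower barrier.

In free energy the barrier is 9.5 kcal/mol for the ethyl member and 6.2 kcal/mol for the 2-pyridyl member; the gap is 3.3 kcal/mol, and the lower barrier is the 2-pyridyl member's.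

From electronic energy to free energy the ethyl member's barrier moves by -1.1 kcal/mol and the 2-pyridyl member's by -0.3 kcal/mol; the gap, the 2-pyridyl member's barrier less the ethyl member's, goes from -4.1 kcal/mol to -3.3 kcal/mol: a move of 0.8 kcal/mol.

For the 196 pairs counted in this class, which 103 reactions make up, barriers move by 1.2 kcal/mol in the median, gaps by 0.6 kcal/mol, each taken without its sign; in eight of ten pairs the gap moves by 1.0 kcal/mol at most; of the 110 pairs with a called gap in electronic energy the order is the same in free energy for 94, the other way round for none and too close to call for 16; this pair is one of those counted.

As for a further pair of this class, take the gap in electronic energy as the estimate of the gap in free energy, usually to within 1.0 kcal/mol; the barriers themselves move at least twice as far: 1.2 kcal/mol in the median against 0.6 kcal/mol; these numbers leave aside how near the harmonic treatment comes to the truth.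

For this pair the gap's move is 0.8 kcal/mol: within the 1.0 kcal/mol that covers eight cases of ten; the pair's order holds: the 2-pyridyl member has the lower barrier in electronic energy and in free energy.

How often such an estimate holds was counted on some computed cases of the class; for further cases it may hold less often.

B3LYP-D3(BJ)/def2-SVP puts the electronic barriers too low: on the same geometries ωB97M-V/def2-TZVP gives 21.1 kcal/mol for the ethyl member and 13.0 kcal/mol for the 2-pyridyl member.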